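Methyl member: `C[C:9]#[N+:1][S-:2].CO[CH:8]=[CH2:7]>>CO[C@H:8]1[S:2][N:1]=[C:9](C)[CH2:7]1`. Hydrogen member: `[CH:9]#[N+:1][S-:2].CO[CH:8]=[CH2:7]>>CO[C@H:8]1[S:2][N:1]=[CH:9][CH2:7]1`. The two reactions drawn here belong to one class: read from left to right, each is a 1,3-dipolar cycloaddition of a nitrile sulfide to an alkene.

The single change sits on C9: a methyl group in the methyl member, a hydrogen atom in the hydrogen member. C9 gains a bond in the reaction, which puts the changed group directly on a reacting atom. Each nitrile sulfide is the chain C9, N1, S2, drawn with a triple bond between C9 and N1, a positive charge on N1 and a negative charge on S2. The alkene partner is the same in both members: C7 is its methylene end, and C8 carries the methoxy group. Two bonds form, C9-C7 and S2-C8, and no bond breaks outright. C9-N1 drops to a double bond, and C7-C8 drops to a single bond. Each product is a neutral five-membered ring of S2, N1, C9, C7 and C8, with the methoxy group on C8 and the varied group still on C9.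

The level and the medium stay the same throughout: B3LYP-D3(BJ)/def2-SVP, in the gas phase; no lower barrier is named where the two lie within 1.0 kcal/mol; the two barriers have one kind of zero: the separated molecules; one set of geometries, from B3LYP-D3(BJ)/def2-SVP, serves both kinds of energy, and the harmonic frequencies come from there too; the zero-point-corrected energy is the electronic energy plus the zero-point energy of the harmonic vibrations. The methyl member's barrier stands at 3.8 kcal/mol and the hydrogen member's at 2.6 kcal/mol in electronic energy: the two lie 1.2 kcal/mol apart, and the hydrogen member has the lower barrier. In the zero-point-corrected energy, the methyl member has a barrier of 4.5 kcal/mol and the hydrogen member one of 3.6 kcal/mol: the two lie 0.9 kcal/mol apart, too close to call. The barriers move by +0.7 kcal/mol for the methyl member and by +1.0 kcal/mol for the hydrogen member between electronic energy and the zero-point-corrected energy; the gap between the two, counted as the hydrogen member's barrier less the methyl member's, changes from -1.2 kcal/mol to -0.9 kcal/mol, by 0.3 kcal/mol. Among 522 counted pairs that 364 reactions of the class form, a gap moves by 0.1 kcal/mol in the median where a barrier moves by 1.1 kcal/mol (sizes alone), and by 0.3 kcal/mol or less in eight pairs of ten; the order that is called in electronic energy, in 284 pairs, stands in the zero-point-corrected energy in 270, is turned round in none and is too close to call in 14; the count holds this pair too. Where a further pair of the class comes in, what the gap is in electronic energy serves as the estimate in the zero-point-corrected energy, and 0.3 kcal/mol is what eight of ten keep within; against a gap's 0.1 kcal/mol, a barrier's own median move is 1.1 kcal/mol: twice as much or more; how true the harmonic treatment is lies outside these numbers. This pair's gap moves by 0.3 kcal/mol, within the 0.3 kcal/mol that eight of ten keep; the pair's order, called in electronic energy, comes too close to call in the zero-point-corrected energy.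

How often such an estimate holds was counted on some computed cases of the class; for further cases it may hold less often.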